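The step as drawn is `Cl[C:2]([CH:7]=[CH2:4])=[CH2:9].C1CC[C:3](=[S:5])CC1>>Cl[C:2]1=[CH:7][CH2:4][S:5][C:3]2(CCCCC2)[CH2:9]1`. Chlorine sits on C2, and C2 is bonded directly to the methylene end C9 and to C7, which carries the other methylene end, C4. Beyond this carbon chain, C9 and C4 bear hydrogen alone. In the partner, C3 is a member of a six-membered carbon ring, flanked by two ring methylene groups and doubly bonded to S5.

The step drawn here, read from left to right, is a hetero-Diels-Alder reaction of a diene with a thiocarbonyl compound.

Which bonds change? C9-C3 forms and C4-S5 forms. C3-S5 drops to a single bond, C9-C2 drops to a single bond, C7-C4 drops to a single bond, and C2-C7 rises to a double bond. The result is `Cl[C:2]1=[CH:7][CH2:4][S:5][C:3]2(CCCCC2)[CH2:9]1`, a six-membered ring that holds sulfur, with C3 as the spiro atom shared with the carbocycle and chlorine still on C2.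

Where do the structures of this step come from? The saddle point and the minima on both sides were optimised at B3LYP-D3(BJ)/def2-SVP, and every other level below is a single point on those geometries. What stays open is how high the barrier stands at each level, and what each level gives for the reaction energy. Unless something else is named, an energy here is an electronic energy at B3LYP-D3(BJ)/def2-SVP in the gas phase and a barrier is counted from the separated molecules.

How high is the saddle point at the level of its own optimisation? The calculation gives a barrier that comes to 6.3 kcal/mol in electronic energy above the separated molecules at B3LYP-D3(BJ)/def2-SVP in the gas phase. The step as a whole carries a reaction energy that comes to -39.9 kcal/mol in electronic energy between the separate, relaxed molecules of the two sides at B3LYP-D3(BJ)/def2-SVP in the gas phase.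

What comes of exchanging one functional for another while the basis set stays? Single points on those geometries bring a barrier that comes to 5.5 kcal/mol in electronic energy above the separated molecules at PBE0-D3(BJ)/def2-SVP//B3LYP-D3(BJ)/def2-SVP in the gas phase. For the step as a whole there is a reaction energy that comes to -49.5 kcal/mol in electronic energy between the separate, relaxed molecules of the two sides at PBE0-D3(BJ)/def2-SVP//B3LYP-D3(BJ)/def2-SVP in the gas phase. From B3LYP-D3(BJ)/def2-SVP to PBE0-D3(BJ)/def2-SVP//B3LYP-D3(BJ)/def2-SVP the barrier, counted from the separated molecules, moves by 0.8 kcal/mol: the two values count as about the same; both barriers are in electronic energy in the gas phase.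

Next the original functional returns and the basis set is exchanged. What then? Single points on the same geometries yield a barrier that comes to 10.0 kcal/mol in electronic energy above the separated molecules at B3LYP-D3(BJ)/def2-TZVP//B3LYP-D3(BJ)/def2-SVP in the gas phase. The whole step comes out with a reaction energy that comes to -33.7 kcal/mol in electronic energy between the separate, relaxed molecules of the two sides at B3LYP-D3(BJ)/def2-TZVP//B3LYP-D3(BJ)/def2-SVP in the gas phase. From B3LYP-D3(BJ)/def2-SVP to B3LYP-D3(BJ)/def2-TZVP//B3LYP-D3(BJ)/def2-SVP the barrier, counted from the separated molecules, rises by 3.7 kcal/mol; both barriers are in electronic energy in the gas phase.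

Two further functionals remain, both with that same basis set. What does the first of them give? Single points on those geometries bring a barrier that comes to 12.5 kcal/mol in electronic energy above the separated molecules at M06-2X/def2-TZVP//B3LYP-D3(BJ)/def2-SVP in the gas phase, and the whole step comes out with a reaction energy that comes to -39.9 kcal/mol in electronic energy between the separate, relaxed molecules of the two sides at M06-2X/def2-TZVP//B3LYP-D3(BJ)/def2-SVP in the gas phase. From B3LYP-D3(BJ)/def2-SVP to M06-2X/def2-TZVP//B3LYP-D3(BJ)/def2-SVP the barrier, counted from the separated molecules, rises by 6.2 kcal/mol; both barriers are in electronic energy in the gas phase.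

And the second? Single points on the same geometries yield a barrier that comes to 13.0 kcal/mol in electronic energy above the separated molecules at ωB97M-V/def2-TZVP//B3LYP-D3(BJ)/def2-SVP in the gas phase, and the whole step carries a reaction energy that comes to -41.8 kcal/mol in electronic energy between the separate, relaxed molecules of the two sides at ωB97M-V/def2-TZVP//B3LYP-D3(BJ)/def2-SVP in the gas phase. From B3LYP-D3(BJ)/def2-SVP to ωB97M-V/def2-TZVP//B3LYP-D3(BJ)/def2-SVP the barrier, counted from the separated molecules, rises by 6.7 kcal/mol; both barriers are in electronic energy in the gas phase.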